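Question: in `[CH:4]#[N+:2][CH2-:8].C[N:3](C)/[CH:1]=[CH:5]/C=O>>C[N:3](C)[C@H:1]1[CH2:8][N:2]=[CH:4][C@@H:5]1C=O`, which bonds change between which labelled atoms, and how high is the barrier of the step? As drawn, from left to right, this step is a 1,3-dipolar cycloaddition of a nitrile ylide to an alkene. On the ylide, C4 carries one hydrogen and a triple bond to N2, which bears the formal positive charge; N2 is also bonded to C8, a methylene end with the formal negative charge. On the alkene, C1 carries one hydrogen and the dimethylamino group through N3, and C5, at the other end of the double bond, carries one hydrogen and the formyl group; these two groups stand trans across the double bond as drawn. Two bonds form: C4-C5 and C8-C1. C5-C1 drops to a single bond. The triple bond of the ylide appears as a double bond in the product, and the formal charges on N2 and C8 are gone. The product has a five-membered ring, in the order C1, C8, N2, C4, C5, with the dimethylamino group on C1, the formyl group on C5, and a defined configuration drawn at both of these carbons. The zero of every barrier is the separated molecules; one level serves throughout, B3LYP-D3(BJ)/def2-SVP, and the energies are electronic; a solvent model enters by single points alone, on the geometries optimised in the gas phase. This step has a barrier of 8.4 kcal/mol in the gas phase and one of 12.1 kcal/mol in a conductor-like polarizable continuum model of acetonitrile, a shift of +3.7 kcal/mol with the change of medium. Looking at all 166 counted steps of this class, the shift of the barrier has +1.8 kcal/mol as its median and +0.8 kcal/mol to +2.7 kcal/mol as the span of eight in ten; this step belongs to those counted and lies above that span. Where a further step of this class comes in, the barrier in the gas phase plus 1.8 kcal/mol serves as the estimate of the one in the conductor-like model of acetonitrile; the margin on that is 1.0 kcal/mol (so far does the span reach from its median); the margin takes up the spread of the shift: how near a continuum model comes to a real solvent is another matter; the margin of this class is larger than half of its median shift (1.0 kcal/mol against 1.8 kcal/mol): in eight of ten counted steps the barrier shifts the same way, by +0.8 kcal/mol at one end and +2.7 kcal/mol at the other. This step's barrier by the rule is 8.4 kcal/mol plus 1.8 kcal/mol, which is 10.2 kcal/mol, while the conductor-like model of acetonitrile gives 12.1 kcal/mol, a distance of 1.9 kcal/mol, outside the margin; with nothing added the gap would be 3.7 kcal/mol.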